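I start with the drawing. `c1ccc(C[N:8]=[N+:7]=[N-:9])cc1` is the azide. N8 carries the benzyl group through its methylene end. N7 sits in the middle of the nitrogen chain, and N9 is the bare terminal nitrogen. `FC(F)(F)[C:6]#[CH:3]` is the alkyne. C6 carries the trifluoromethyl group. C3 carries a hydrogen and nothing else. I see two ends on the azide and two ends on the alkyne. Two pairings exist, so there is a fork.

I write out one branch. The substituted carbon at substituted nitrogen path is `c1ccc(C[N:8]=[N+:7]=[N-:9])cc1.FC(F)(F)[C:6]#[CH:3]>>FC(F)(F)[c:6]1[n:8](Cc2ccccc2)[n:7][n:9][cH:3]1`. Here N8-C6 and N9-C3 form. Its product is `FC(F)(F)[c:6]1[cH:3][n:9][n:7][n:8]1Cc1ccccc1`, with the trifluoromethyl carbon C6 bonded directly to N8, the nitrogen with the benzyl group. I write out the other branch. The substituted carbon at terminal nitrogen path is `c1ccc(C[N:8]=[N+:7]=[N-:9])cc1.FC(F)(F)[C:6]#[CH:3]>>FC(F)(F)[c:6]1[n:9][n:7][n:8](Cc2ccccc2)[cH:3]1`. Here N8-C3 and N9-C6 form. Its product is `FC(F)(F)[c:6]1[cH:3][n:8](Cc2ccccc2)[n:7][n:9]1`, with C6 bonded to the bare N9 and C3 bonded to N8. Each product has a ring of five atoms. Each path makes two new bonds, and only the partners differ.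

What would one expect from these structures? The forecaster reasoned that the filled orbital of the azide and the empty orbital of the alkyne would matter most. It reasoned that the empty orbital would sit mostly on C3. It reasoned that the filled orbital would have its larger lobe on N8. Matching the large lobes would pair N8 with C3. The forecaster argued that the trifluoromethyl group and the benzyl group would come together on the substituted carbon at substituted nitrogen path, and that the other path would keep them apart. The forecaster expected that the substituted carbon at terminal nitrogen path would have the lower barrier. The forecaster guessed a figure for the gap as well.

Unless the sentence names something else, read every energy as electronic energy at ωB97M-V/def2-TZVP on geometries from B3LYP-D3(BJ)/def2-SVP in the gas phase and every barrier as measured from the separated molecules. The blind forecast that the substituted carbon at terminal nitrogen path would have the lower barrier does not hold: the barrier in electronic energy above the separated molecules at ωB97M-V/def2-TZVP//B3LYP-D3(BJ)/def2-SVP in the gas phase on the substituted carbon at terminal nitrogen path, 15.7 kcal/mol, is higher than that on the substituted carbon at substituted nitrogen path, 14.5 kcal/mol. On the size of the gap, the blind forecast of 1.5 kcal/mol for the gap by which the substituted carbon at terminal nitrogen path would lie below the other, both barriers taken in electronic energy above the separated molecules at ωB97M-V/def2-TZVP//B3LYP-D3(BJ)/def2-SVP in the gas phase, came out 2.7 kcal/mol too large.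

Now I go to the transition states and follow the forming bonds. Bond orders are Wiberg bond orders in the IAO basis, at B3LYP-D3(BJ)/def2-SVP. I take the substituted carbon at substituted nitrogen path. N8-C6 has covered 22% of the way to its product bond order at the transition state of the substituted carbon at substituted nitrogen path, and N9-C3 has covered 22% of the way to its product bond order. N8-C6 and N9-C3 are about equally far along at the transition state of the substituted carbon at substituted nitrogen path.

I take the other path next. N8-C3 has covered 23% of the way to its product bond order at the transition state of the substituted carbon at terminal nitrogen path, and N9-C6 has covered 19% of the way to its product bond order. N8-C3 and N9-C6 are about equally far along at the transition state of the substituted carbon at terminal nitrogen path.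

I put the two barriers side by side and commit. The barrier in electronic energy above the separated molecules at ωB97M-V/def2-TZVP//B3LYP-D3(BJ)/def2-SVP in the gas phase of the substituted carbon at terminal nitrogen path lies 1.2 kcal/mol above that of the substituted carbon at substituted nitrogen path. The substituted carbon at substituted nitrogen path is favoured over the substituted carbon at terminal nitrogen path, of the paths computed.

How do the two transition states compare? I begin with their place on the path. The transition state is early in both paths. I move on to the overall progress of the forming bonds. The mean share of their change in bond order that the two forming bonds have made at the transition state of the substituted carbon at substituted nitrogen path, 22%, and that at the transition state of the substituted carbon at terminal nitrogen path, 21%, are about the same. I ask how evenly each pair of bonds forms. The synchronicity at the transition state of the substituted carbon at substituted nitrogen path, 0.99, is larger than that at the transition state of the substituted carbon at terminal nitrogen path, 0.91.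

I turn to the two products. The reaction energy in electronic energy between the separate, relaxed molecules of the two sides at ωB97M-V/def2-TZVP//B3LYP-D3(BJ)/def2-SVP in the gas phase on the substituted carbon at substituted nitrogen path, -79.6 kcal/mol, is higher than that on the substituted carbon at terminal nitrogen path, -81.2 kcal/mol.

One more pair of barriers remains for me to read. The barrier in electronic energy above the separated molecules at B3LYP-D3(BJ)/def2-SVP in the gas phase on the substituted carbon at substituted nitrogen path, 7.8 kcal/mol, is lower than that on the substituted carbon at terminal nitrogen path, 10.6 kcal/mol.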